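Start with what sits on the reacting atoms, and read it off the drawing: `C[C:7](C)=[S+:1][O-:2].CC[C:9](C(=O)OC)=[CH2:6]>>CC[C@:9]1(C(=O)OC)[O:2][S:1][C:7](C)(C)[CH2:6]1`. As drawn, from left to right, this step is a 1,3-dipolar cycloaddition of a sulfine (a thiocarbonyl oxide) to an alkene.

What do you see on the left? C7 carries two methyl groups and is joined by a double bond to S1. S1 bears a formal plus charge and is bonded to O2, which bears a formal minus charge. So the sulfine offers you a chain of three atoms, with a carbon at one end, an oxygen at the other and sulfur in the middle.

Now the second molecule. Its double bond joins C9 to C6. C6 is a methylene end with two hydrogens. C9 has no hydrogen: it carries an ethyl group and a methyl ester group, and the carbonyl carbon of that ester is attached directly to C9.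

Which bonds have to change? Two bonds form: C7-C6 and O2-C9. Which end meets which? The methylene end C6 goes to the carbon of the sulfine, and the substituted C9 takes the oxygen. C7-S1 drops to a single bond, and C6-C9 drops to a single bond. S1-O2 is drawn as a single bond on both sides of the arrow.

What is new in the product? It has a five-membered ring of O2, S1, C7, C6 and C9, and it carries no formal charges as drawn. C9 now bears the ring oxygen beside its ethyl and ester groups, and it is drawn as a stereocentre with one configuration.

Electronic energies in the gas phase, barriers from the separated molecules; both levels on geometries from B3LYP-D3(BJ)/def2-SVP. The path computed for this step runs through the exo saddle point. At B3LYP-D3(BJ)/def2-SVP this step's barrier is 7.1 kcal/mol, at B3LYP-D3(BJ)/def2-TZVP 16.4 kcal/mol: a move by +9.3 kcal/mol. That move has a median of +9.3 kcal/mol in its class (423 steps computed alike) and runs from +7.8 kcal/mol to +11.0 kcal/mol in eight of ten: this step lies inside that span. In eight of ten or more of these steps the class's median, added to the barrier at B3LYP-D3(BJ)/def2-SVP, gave the barrier at B3LYP-D3(BJ)/def2-TZVP to within 1.7 kcal/mol: on a next step of the class computed alike allow for that much. On this step itself 7.1 kcal/mol with the median added gives 16.4 kcal/mol, 0.0 kcal/mol from the 16.4 kcal/mol at B3LYP-D3(BJ)/def2-TZVP: within that allowance.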